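All four paths start from the same two molecules, the diene `Br[C:9]([CH:3]=[CH2:8])=[CH2:6]` and the aldehyde `c1coc([CH:1]=[O:7])n1`, and all four end in a new six-membered ring with one oxygen in it. In the diene, bromine stands on C9, C3 is its neighbour, and C6 and C8 are the two methylene ends. In the aldehyde, C1 is double-bonded to O7. Whichever way the two molecules meet, C3-C9 rises to a double bond, while C1-O7, C8-C3 and C9-C6 each drop to a single bond. At the transition state the reacting atoms form a ring of six atoms on every path.

The fork lies in which end of the diene meets which end of the aldehyde. On the para paths, drawn as `Br[C:9]([CH:3]=[CH2:8])=[CH2:6].c1coc([CH:1]=[O:7])n1>>Br[C:9]1=[CH:3][CH2:8][C@@H:1](c2ncco2)[O:7][CH2:6]1`, C8-C1 and C6-O7 form. On the meta paths, drawn as `Br[C:9]([CH:3]=[CH2:8])=[CH2:6].c1coc([CH:1]=[O:7])n1>>Br[C:9]1=[CH:3][CH2:8][O:7][C@H:1](c2ncco2)[CH2:6]1`, C6-C1 and C8-O7 form. Each pairing comes in an endo and an exo form, with the same new bonds under a different name. How high is each barrier, and how do the four stand against one another?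

By bond order is meant the Wiberg bond order in the IAO basis, at B3LYP-D3(BJ)/def2-SVP. How far has each new bond come at each transition state?

Take the endo para path. Its optimised structure shows C8-C1 at 2.09 Å and C6-O7 at 1.95 Å at the transition state of the endo para path. C8-C1 has covered 43% of the way to its product bond order, and C6-O7 has covered 43% of the way to its product bond order.

Now the exo meta path. Its optimised geometry has C6-C1 at 2.19 Å and C8-O7 at 1.93 Å at the transition state of the exo meta path. C6-C1 has covered 40% of the way to its product bond order, and C8-O7 has covered 43% of the way to its product bond order.

Next comes the exo para path. The calculation finds C8-C1 at 2.23 Å and C6-O7 at 1.89 Å at the transition state of the exo para path. C8-C1 has covered 37% of the way to its product bond order, and C6-O7 has covered 46% of the way to its product bond order.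

That leaves the endo meta path. Its structure shows C6-C1 at 2.08 Å and C8-O7 at 1.98 Å at the transition state of the endo meta path. C6-C1 has covered 45% of the way to its product bond order, and C8-O7 has covered 39% of the way to its product bond order.

Now for the barriers. Unless the sentence names something else, read every energy as electronic energy at ωB97M-V/def2-TZVP on geometries from B3LYP-D3(BJ)/def2-SVP in the gas phase and every barrier as measured from the separated molecules. Across the four paths, in rising order of the barrier in electronic energy above the separated molecules at ωB97M-V/def2-TZVP//B3LYP-D3(BJ)/def2-SVP in the gas phase: the endo meta path, 21.7 kcal/mol; the endo para path, 23.6 kcal/mol, and the exo meta path, 23.6 kcal/mol, about the same; the exo para path, 25.5 kcal/mol.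

The endo meta path is favoured over the endo para path, of the paths computed: the barrier in electronic energy above the separated molecules at ωB97M-V/def2-TZVP//B3LYP-D3(BJ)/def2-SVP in the gas phase of the endo para path lies 1.9 kcal/mol above that of the endo meta path. Within the meta pair, the barrier in electronic energy above the separated molecules at ωB97M-V/def2-TZVP//B3LYP-D3(BJ)/def2-SVP in the gas phase of the endo meta path lies 1.9 kcal/mol below that of the exo meta path. Set beside the exo para path, the barrier in electronic energy above the separated molecules at ωB97M-V/def2-TZVP//B3LYP-D3(BJ)/def2-SVP in the gas phase of the exo para path lies 3.8 kcal/mol above that of the endo meta path. The spread comes to a range of 3.8 kcal/mol between the lowest and the highest value of the barrier in electronic energy above the separated molecules at ωB97M-V/def2-TZVP//B3LYP-D3(BJ)/def2-SVP in the gas phase in the series.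

What separates the transition states? Start with the balance between the two new bonds. C8-C1 and C6-O7 are about equally far along at the transition state of the endo para path, and C8-O7 and C6-C1 are about equally far along at the transition state of the exo meta path. Where along the path does the saddle point stand? The transition state is central in all four paths.

And what of the products? In rising order of the reaction energy in electronic energy between the separate, relaxed molecules of the two sides at ωB97M-V/def2-TZVP//B3LYP-D3(BJ)/def2-SVP in the gas phase: the exo meta path, -29.3 kcal/mol, and the endo meta path, -29.2 kcal/mol, and the endo para path, -29.2 kcal/mol, and the exo para path, -29.2 kcal/mol, about the same.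

One more set of barriers remains to be read. First comes a barrier on the endo para path of 18.6 kcal/mol in electronic energy above the separated molecules at B3LYP-D3(BJ)/def2-SVP in the gas phase, then a barrier on the exo meta path of 18.1 kcal/mol in electronic energy above the separated molecules at B3LYP-D3(BJ)/def2-SVP in the gas phase. Beside them stand a barrier on the exo para path of 19.9 kcal/mol in electronic energy above the separated molecules at B3LYP-D3(BJ)/def2-SVP in the gas phase and a barrier on the endo meta path of 16.7 kcal/mol in electronic energy above the separated molecules at B3LYP-D3(BJ)/def2-SVP in the gas phase.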